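Exam question: for the step `C[C:1]1(C)[C:3](=O)[CH:9]=[C:7]1Cl>>C[C:1](C)=[C:7](Cl)[CH:9]=[C:3]=O`, how high is the barrier at each level of theory when the structures are kept from one optimisation?

C3-C1 breaks, and that is the one bond drawn to break. C3-C9 rises to a double bond, C7-C1 rises to a double bond, and C9-C7 drops to a single bond. No new bond joins two atoms that were apart. The reactant is a four-membered ring of C1, C3, C9 and C7. C1 carries two methyl groups, C3 carries the carbonyl oxygen, C7 carries the chlorine and C9 carries one hydrogen. The product is an open chain that runs from C1 through C7 and C9 to C3, and the oxygen and the chlorine stay on their atoms. As drawn, from left to right, this step is an electrocyclic ring opening of a cyclobutenone to a vinylketene.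

The saddle point and the minima on both sides were optimised at B3LYP-D3(BJ)/def2-SVP in gas phase. Every other level is a single point on those structures. Three questions are open. How high is the barrier at the level of the optimisation? What does each single point give? How far, and in which direction, does each single point stand from the level of the optimisation?

Unless something else is named, an energy here is an electronic energy at B3LYP-D3(BJ)/def2-SVP in the gas phase, and a barrier is counted from the minimum at the reactant end of the path. The calculation starts from a barrier in electronic energy above the minimum at the reactant end of the path at B3LYP-D3(BJ)/def2-SVP in the gas phase that comes to 25.5 kcal/mol. The first single point brings a barrier in electronic energy above the minimum at the reactant end of the path at B3LYP/6-31G(d)//B3LYP-D3(BJ)/def2-SVP in the gas phase that comes to 25.5 kcal/mol. Next comes a barrier in electronic energy above the minimum at the reactant end of the path at M06-2X/6-31G(d)//B3LYP-D3(BJ)/def2-SVP in the gas phase that comes to 29.3 kcal/mol. The third single point yields a barrier in electronic energy above the minimum at the reactant end of the path at M06-2X/6-311+G(d,p)//B3LYP-D3(BJ)/def2-SVP in the gas phase that comes to 28.6 kcal/mol. The fourth has a barrier in electronic energy above the minimum at the reactant end of the path at ωB97X-D/6-311+G(d,p)//B3LYP-D3(BJ)/def2-SVP in the gas phase that comes to 30.4 kcal/mol.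

Now the reaction energies, taken in the same order. The optimisation itself comes with a -1.3 kcal/mol reaction energy in electronic energy between the minima at the two ends of the path at B3LYP-D3(BJ)/def2-SVP in the gas phase. The first single point brings a -0.6 kcal/mol reaction energy in electronic energy between the minima at the two ends of the path at B3LYP/6-31G(d)//B3LYP-D3(BJ)/def2-SVP in the gas phase. Next comes a 0.9 kcal/mol reaction energy in electronic energy between the minima at the two ends of the path at M06-2X/6-31G(d)//B3LYP-D3(BJ)/def2-SVP in the gas phase. The third single point yields a -0.4 kcal/mol reaction energy in electronic energy between the minima at the two ends of the path at M06-2X/6-311+G(d,p)//B3LYP-D3(BJ)/def2-SVP in the gas phase. The fourth has a 2.4 kcal/mol reaction energy in electronic energy between the minima at the two ends of the path at ωB97X-D/6-311+G(d,p)//B3LYP-D3(BJ)/def2-SVP in the gas phase.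

That leaves the third question, answered for the barrier, single point by single point. To begin with, going from B3LYP-D3(BJ)/def2-SVP to B3LYP/6-31G(d)//B3LYP-D3(BJ)/def2-SVP, in electronic energy in the gas phase, moves the barrier, counted from the minimum at the reactant end of the path, by 0.1 kcal/mol, which counts as about the same. Next, going from B3LYP-D3(BJ)/def2-SVP to M06-2X/6-31G(d)//B3LYP-D3(BJ)/def2-SVP, in electronic energy in the gas phase, raises the barrier, counted from the minimum at the reactant end of the path, by 3.8 kcal/mol. Then, going from B3LYP-D3(BJ)/def2-SVP to M06-2X/6-311+G(d,p)//B3LYP-D3(BJ)/def2-SVP, in electronic energy in the gas phase, raises the barrier, counted from the minimum at the reactant end of the path, by 3.1 kcal/mol. Finally, going from B3LYP-D3(BJ)/def2-SVP to ωB97X-D/6-311+G(d,p)//B3LYP-D3(BJ)/def2-SVP, in electronic energy in the gas phase, raises the barrier, counted from the minimum at the reactant end of the path, by 4.8 kcal/mol.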